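`C[CH:8]=[N+:9]=[N-:5].C/[N:1]=[CH:2]/CC(F)(F)F`

Take the bonds to be made, C8-C2 and N5-N1, straight from the drawing: `C[CH:8]=[N+:9]=[N-:5].C/[N:1]=[CH:2]/CC(F)(F)F>>C[C@@H:8]1[N:9]=[N:5][N:1](C)[C@H:2]1CC(F)(F)F`. As drawn, from left to right, this step is a 1,3-dipolar cycloaddition of a diazo compound to an imine. What does each molecule bring to those two bonds? The diazo compound has a chain of three atoms, C8, N9 and N5. C8 bears a methyl group and one hydrogen and is double-bonded to N9. N9 carries a formal positive charge, and the terminal N5 carries a formal negative charge. In the imine, C2 is double-bonded to N1, and N1 bears a methyl group. C2 bears one hydrogen and a methylene group, and that methylene group carries a trifluoromethyl group. What else changes in the drawing? C8-N9 drops to a single bond, and C2-N1 drops to a single bond. And what is new in the product? You now have a five-membered ring of C8, N9, N5, N1 and C2, with no formal charges. C8 and C2 are stereocentres, each still bearing its hydrogen. Electronic energies in the gas phase, barriers from the separated molecules; both levels on geometries from B3LYP-D3(BJ)/def2-SVP. From B3LYP/def2-SVP to B3LYP-D3(BJ)/def2-SVP this step's barrier goes from 20.9 kcal/mol to 12.8 kcal/mol: by -8.1 kcal/mol. Over 67 steps of the class, computed alike, that change has a median of -8.5 kcal/mol; its middle eight tenths run from -10.2 kcal/mol to -6.8 kcal/mol: this step lies inside that span. Take the barrier at B3LYP/def2-SVP of a next step computed alike and add the median of its class; the barrier at B3LYP-D3(BJ)/def2-SVP should lie within 1.7 kcal/mol of that: of the steps counted, eight of ten or more bear that out. Left as it stands, this step's 20.9 kcal/mol at B3LYP/def2-SVP lies 8.1 kcal/mol from its barrier at B3LYP-D3(BJ)/def2-SVP; the class's median added gives a sum of 12.4 kcal/mol, 0.4 kcal/mol away: within the allowance. This step is itself among the 67 steps counted.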